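Picture what the forecaster had on the desk: the drawn structures, the bonds that change, and nothing numerical from any calculation. You have the same drawings, so look at them with me. The reactant is `C[N:2](C)[C:9](=O)[NH:6][C:3]#N`. In it N2 bears two methyl groups and is bonded to the carbonyl carbon C9. C9 is bonded to N6, and N6 bears a hydrogen and the cyano carbon C3. The products are `C[N:2](C)[C:3]#N` and `O=[C:9]=[NH:6]`. What has to change between the two drawings? N2-C3 forms, N6-C3 breaks and N2-C9 breaks. The reacting atoms N2, C9, N6 and C3 make a ring of four atoms at the transition state.

How did the forecast get from there to its values? The forecaster reasoned that a group handed over within a ring of four atoms would cost a great deal of energy. It thought that the unsaturated carbon C3 could take up the lone pair of N2 in an antibonding orbital of the cyano group. The forecaster argued that this would make the transfer look like an addition and elimination at that carbon. It expected this feature, and the donor amine, to bring the barrier down somewhat. Against that, the forecaster reasoned that N2 would have to twist away from its conjugation with the carbonyl group. It expected the cyano group to bend away from linearity as well.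

And the geometry? The forecaster pictured C3 bridging the two nitrogens, with both partial bonds expected to be longer than an ordinary single bond of that kind. It judged N2 the better donor and thought that N6 would leave as part of a stabilised fragment. On those grounds the forecaster expected N6-C3 to be the longer of the two contacts. With one bond thought to be developed and the other thought to be stretched, the forecaster concluded that the transition state would be late.

The RGD1 data set reports no path followed from this saddle point at a DFT level; it assigned the saddle point to this reaction with a trained classifier. The saddle point and the energies are the set's: electronic energies at B3LYP-D3/TZVP in the gas phase, each side as the set optimised it, each molecule on its own. Ours, at B3LYP-D3(BJ)/def2-SVP on the set's geometries, are the bond orders (Wiberg, IAO basis) and the IAO charges.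

Begin with the new bond. The optimised saddle point has an N2-C3 distance of 1.50 Å at the transition state. On this contact, the forecast of 1.75 Å for N2-C3 is 0.25 Å longer than the calculated value. What about the bond from C3 to the other nitrogen? There the geometry shows an N6-C3 distance of 1.76 Å. The forecast of 1.85 Å for N6-C3 is 0.09 Å longer than the calculated value and counts as a hit. You can set the two side by side: N2-C3 at the transition state, 1.50 Å, is shorter than N6-C3, 1.76 Å. The third bond of the ring appears with an N2-C9 distance of 1.60 Å at the transition state.

How far has each bond come in bond order? Taking them one at a time: N2-C3 has made 68% of its change in bond order, and N6-C3 has made 56% of its change in bond order. For the bond to the carbonyl carbon, N2-C9 has made 30% of its change in bond order. N2-C3 is further along than N2-C9 at the transition state. Across the ring, the three forming and breaking bonds have made 51% of their change in bond order on average at the transition state. As for where the saddle point lies, the blind forecast that the transition state would be late does not hold: the saddle point is central.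

Now the energies. How do the two sides compare? The calculation finds a reaction energy of 12.3 kcal/mol. For the way back you have a reverse barrier of 36.7 kcal/mol above the separate products. How high is the climb in the forward direction? It comes out as a 49.0 kcal/mol barrier above the reactant. Here the blind forecast of 52.0 kcal/mol for the barrier lies 3.0 kcal/mol over the calculated value.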